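`N#CC/[CH:3]=[CH:7]/[CH2:1][SiH3:4]>>N#CC[C@H:3]([CH:7]=[CH2:1])[SiH3:4]`

`FC(F)(F)c1ccc(/[CH:3]=[CH:7]/[CH2:1][SiH3:4])cc1>>FC(F)(F)c1ccc([C@@H:3]([CH:7]=[CH2:1])[SiH3:4])cc1`

The pair shown is made of two reactions of a single class: each time, from left to right as drawn, a 1,3-silyl shift of an allylsilane.

Same in both reactions: the left-hand side has a silyl group on the methylene carbon C1, C1 is bonded to C7, and C7 is double-bonded to C3, which carries the varied group. The right-hand side is an isomer of the left-hand one: the silyl group stands on C3, and C7 and C1 form a terminal vinyl unit on C3. Bond changes, told once for both members: Si4-C3 forms, Si4-C1 breaks, C1-C7 rises to a double bond, and C7-C3 drops to a single bond. The one changed group is the substituent on C3. In the cyanomethyl member it is a methylene carbon carrying a cyano group. In the 4-(trifluoromethyl)phenyl member it is a benzene ring with a trifluoromethyl group para to the point of attachment. Each group is bonded directly to C3 on both sides of its reaction, so it sits on an atom whose bonds change. The cyano group stands one methylene away from C3, and the trifluoromethyl group stands at the opposite end of the ring.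

For both members the reaction energy is taken between the reactant and the product, each at its lowest located minimum, right-hand side less left-hand side; reaction energies are ranked with their signs, the more negative being the lower, and not ranked at 1.0 kcal/mol or less apart; neither the kind of energy nor the medium changes: each number is an electronic reaction energy in the gas phase; the same structures, those optimised at B3LYP-D3(BJ)/def2-SVP, are used at both levels. At B3LYP-D3(BJ)/def2-SVP the reaction energy of the cyanomethyl member is 3.6 kcal/mol and that of the 4-(trifluoromethyl)phenyl member 6.5 kcal/mol: the cyanomethyl member is lower in reaction energy by 2.9 kcal/mol. For the reaction energy at B3LYP-D3(BJ)/def2-TZVP the calculation returns 3.4 kcal/mol for the cyanomethyl member and 5.8 kcal/mol for the 4-(trifluoromethyl)phenyl member: a difference of 2.4 kcal/mol, and the cyanomethyl member lies lower. The difference, the 4-(trifluoromethyl)phenyl member's reaction energy less the cyanomethyl member's, is itself a reaction energy: that of a formal exchange, the 4-(trifluoromethyl)phenyl member's reaction run forwards and the cyanomethyl member's run backwards. Putting B3LYP-D3(BJ)/def2-TZVP in place of B3LYP-D3(BJ)/def2-SVP shifts the cyanomethyl member's reaction energy by -0.2 kcal/mol and the 4-(trifluoromethyl)phenyl member's by -0.7 kcal/mol; the difference between the two changes by 0.5 kcal/mol, from +2.9 kcal/mol to +2.4 kcal/mol. For 257 counted pairs from 198 reactions of the class, a reaction energy shifts by 0.5 kcal/mol in the median, a difference by 0.4 kcal/mol (sizes only); eight in ten differences change by 0.8 kcal/mol at most; for the 145 pairs that can be ranked at B3LYP-D3(BJ)/def2-SVP, the ranking at B3LYP-D3(BJ)/def2-TZVP is the same in 117, reversed in none and too close to call in 28; this pair is one of the pairs counted for the class. For one more pair from the class, the difference at B3LYP-D3(BJ)/def2-SVP is kept as the estimate at B3LYP-D3(BJ)/def2-TZVP, with 0.8 kcal/mol either way covering eight cases out of ten; the lower member stays the lower in 117 of 145 pairs that can be ranked; one reaction energy alone shifts by 0.5 kcal/mol in the median, more than the 0.4 kcal/mol of a difference but short of double; the 0.8 kcal/mol reflects how the differences scatter, not how accurate either level is. This pair's own difference changes by 0.5 kcal/mol between the two settings, within the rule's 0.8 kcal/mol; at B3LYP-D3(BJ)/def2-SVP as at B3LYP-D3(BJ)/def2-TZVP, the lower reaction energy belongs to the cyanomethyl member.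

How often such an estimate holds was counted on some computed cases of the class; for further cases it may hold less often.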